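A: The structures come first: `c1(n2[cH:5][cH:4][cH:1]c(OCC(=O)O)c2c(CC(N)=O)c1CC)Cc1cccc2ccccc21.[CH3:9]>>[C@H:5]1(n2c(C(=[CH:1][CH:4]1)OCC(O)=O)c(CC(=O)N)c(c2Cc1cccc2c1cccc2)CC)[CH3:9]`. The forecaster reasoned that this ring system should be easier to attack than benzene. It reasoned that attack at C5 would leave the pyrrole-like ring with its aromatic character and cost only the extra delocalisation of the bicycle.

B: The change drawn is an addition of a small carbon radical to a carbon of a six-membered aromatic ring. What must change as drawn?

A: One bond forms, C5-C9. In the product C5 bears the methyl group and a hydrogen, and it is bonded to the ring nitrogen.

B: What did the forecaster make of the electrons?

A: The forecaster expected some help from the adjacent nitrogen and the pi system. It thought the oxygen substituent would stabilise the delocalised radical. It judged that polar acceleration would be small for a methyl radical. The electronic barrier should then be low.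

B: And the naphthylmethyl group?

A: The forecaster judged that the penalty from that group would be small. It pictured the methyl radical coming in from above the ring face.

B: Where should the rest of the free energy barrier come from?

A: The forecaster argued that the main contribution would be entropic. Joining two separate species at the standard state should carry that cost, and adding it to the electronic barrier should give the forecast value.

B: What picture of the transition state went with that?

A: The forecaster expected it to be early, because the step should be exothermic with a small intrinsic barrier. It concluded that the forming C5-C9 bond should be long there.

B: Now the calculation. On what footing do its energies stand?

A: For the energies, barriers start from the isolated molecules, in gas-phase free energy (298 K and 1 atm, low modes after Grimme). Energies and coordinates come from a neural network potential, OrbMol v2.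

B: How do the two sides compare?

A: This step shows a -17.5 kcal/mol reaction energy between the separate, relaxed molecules of the two sides.

B: How high is the climb?

A: The calculation returns a 15.3 kcal/mol barrier. The blind forecast of 13.0 kcal/mol for the barrier proved 2.3 kcal/mol too low. The path was followed from a single starting conformer.

B: What do the ring bonds around C4 look like?

A: The optimised structures give C4-C5 measuring 1.35 Å at the reactant end of the path, C4-C5 measuring 1.37 Å at the saddle and C4-C5 measuring 1.50 Å at the path's end. Beside them stand C1-C4 measuring 1.43 Å at the path's start, C1-C4 measuring 1.41 Å in the transition state and C1-C4 measuring 1.36 Å at the product end of the path.

B: And the bond that forms?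

A: The computation gives C5-C9 of length 1.53 Å at the product end of the path. Next comes C5-C9 measuring 2.29 Å at the saddle point. The guess of 2.30 Å for C5-C9 ended up 0.01 Å too long. The potential was trained to match ωB97M-V with def2-TZVPD. To match DFT on steps of this kind, the energy of the separated reactants was raised by four tenths of a kcal/mol.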